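In `C[c:2]1o[c:1](N)[c:6](C)[c:9]1C>>C[C@@:2]12O[C@:1]1(N)[C:6](C)=[C:9]2C`, the groups at the reacting atoms can be read from the drawing: C1 bears an amino group, and C2, C6 and C9 each bear a methyl group. A class here gathers steps in which the same bonds change; in this step a carbon-carbon bond forms, an aromatic carbon-carbon bond becomes a double bond, two aromatic carbon-carbon bonds become single bonds and two aromatic carbon-oxygen bonds become single bonds; its fellow members are steps that start from one molecule, from a public data set, recomputed here. In the steps of one class the same bonds change and the same ones share an atom; the members have at most 10 non-hydrogen atoms. The reactant, `C[c:2]1o[c:1](N)[c:6](C)[c:9]1C`, is a furan with a substituent on each of its four ring carbons. The ring oxygen is bonded to C1 and to C2, C6 stands next to C1, and C9 stands next to C2. C1 and C2 are linked through the oxygen on one side of the five-membered ring and through C6 and C9 on the other, with no direct bond between them. Reactant and product are isomers, and the step has one molecule on each side. Across the ring, the C1-C2 bond forms. C1-C6 drops to a single bond, C2-C9 drops to a single bond, and C6-C9 rises to a double bond. The product, `C[C:9]1=[C:6](C)[C@@:1]2(N)O[C@@:2]12C`, is bicyclic: the new bond C1-C2 is shared by a three-membered ring of C1, C2 and the oxygen and a four-membered ring of C1, C6, C9 and C2. In that product C1 bears the amino group and the oxygen as well as its two ring carbons, and C2 bears the methyl group and the oxygen as well as its two ring carbons. The two barriers are taken from the minimum at the reactant end of the path; one level serves throughout, B3LYP-D3(BJ)/def2-SVP, for geometries and harmonic frequencies too; free energies are for an ideal gas at 1 atm, 298.15 K; in this class one molecule passes through the saddle point. Zero-point energy, thermal enthalpy and entropy all change on the way up; the first two changes, and minus the temperature times the third, make the electronic barrier a free energy of activation. This step's barrier goes from 87.9 kcal/mol in electronic energy to 85.6 kcal/mol in free energy: by -2.3 kcal/mol. Four in five of 57 counted steps of the class show a correction from -3.5 kcal/mol to -1.8 kcal/mol, median -2.7 kcal/mol; this step's correction lies inside that range. For a further step of the class: its electronic barrier less 2.7 kcal/mol, margin 0.9 kcal/mol: enough in at least four of five counted steps. Applied here the rule yields 85.2 kcal/mol, the calculation 85.6 kcal/mol; that leaves 0.4 kcal/mol, which is inside the margin.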